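Read the groups around the reacting atoms straight off the drawing: `C1CC1[N+:4](=[CH2:7])[O-:8].CC/[CH:1]=[N:6]/C>>CC[C@@H:1]1[CH2:7][N:4](C2CC2)[O:8][N:6]1C`. On the left, N4 bears the positive charge and carries a cyclopropyl group, the methylene end C7 through a double bond, and O8 with its negative charge. You can see that the partner is an imine: C1 carries an ethyl group and one hydrogen, and N6 carries a methyl group. As drawn, from left to right, this step is a 1,3-dipolar cycloaddition of a nitrone to an imine. This way round is one of two ways in which these two partners could add; calculation alone does not settle which way such partners take in an experiment. Which bonds must change? Two bonds form, C7-C1 and O8-N6. And what becomes of the two double bonds? C7-N4 drops to a single bond, and C1-N6 drops to a single bond. What is new in the product? A five-membered ring closes, with O8 bonded to both N4 and N6. C1 is now a stereocentre, bearing the ethyl group, its hydrogen, C7 and N6, and neither N4 nor O8 carries a formal charge. The transition state has the endo shape: the ethyl group on C1 points to the side of the dipole's middle atom, N4. Both barriers are electronic energies in the gas phase, counted from the separated molecules, on geometries from B3LYP-D3(BJ)/def2-SVP. 16.2 kcal/mol at B3LYP-D3(BJ)/def2-SVP, 22.8 kcal/mol at ωB97M-V/def2-TZVP: this step's barrier moves by +6.6 kcal/mol between the two. The median move among 65 steps of its class computed alike is +3.3 kcal/mol; the middle eight tenths reach from +2.1 kcal/mol to +4.5 kcal/mol: this step lies over the upper end of that span. For a next step computed alike, put the ωB97M-V/def2-TZVP barrier at the B3LYP-D3(BJ)/def2-SVP barrier plus the class's median, allowance 1.2 kcal/mol: for eight of ten or more of the counted steps the allowance was enough. With nothing added this step's barriers at B3LYP-D3(BJ)/def2-SVP and at ωB97M-V/def2-TZVP lie 6.6 kcal/mol apart; the sum comes to 19.5 kcal/mol with the median, 3.3 kcal/mol away: outside the allowance. This step does not belong to the 65 steps counted.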